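Six reacting atoms make up the ring at the saddle point of `[H]/[N:6]=[C:2](\C)N.C[CH:4](C)[CH2:8]N>>C[C:4](C)=[CH:8]N.C[CH:2](N)[NH2:6]`: C2, N6, H4, C4, C8 and H8. Read round that ring, and the drawing says what has to happen. Two hydrogens change hands, both leaving the carbon chain of the amine and both landing on the carbon-nitrogen double bond of the other molecule. H8 moves from C8 to C2, and H4 moves from C4 to N6. So C2-H8 and N6-H4 form, while H8-C8 and H4-C4 break. C4-C8 rises to a double bond and C2-N6 drops to a single bond. One product carries its new double bond between the carbon with two methyl groups and the carbon with the amino group. In the other, C2 holds a methyl group, two nitrogens and the former H8.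

The saddle point and the minima on both sides were optimised at B3LYP-D3(BJ)/def2-SVP, and every other level here is a single point on those geometries. How high is the barrier, what is the reaction energy, and how far do those two numbers differ from level to level? What follows is electronic energy at B3LYP-D3(BJ)/def2-SVP in the gas phase wherever nothing else is named, with each barrier counted from the separated molecules. For the climb, the calculation gives a barrier in electronic energy above the separated molecules at B3LYP-D3(BJ)/def2-SVP in the gas phase that comes to 47.9 kcal/mol. The overall change comes with an 11.7 kcal/mol reaction energy in electronic energy between the separate, relaxed molecules of the two sides at B3LYP-D3(BJ)/def2-SVP in the gas phase.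

What does the dispersion term do to that barrier? At B3LYP-D3(BJ)/def2-SVP, in electronic energy, the D3(BJ) dispersion term lowers the barrier, counted from the separated molecules, by 7.4 kcal/mol. The next level keeps the basis set and leaves that term out. Here the step has a barrier in electronic energy above the separated molecules at B3LYP/def2-SVP//B3LYP-D3(BJ)/def2-SVP in the gas phase that comes to 55.4 kcal/mol, alongside an 11.5 kcal/mol reaction energy in electronic energy between the separate, relaxed molecules of the two sides at B3LYP/def2-SVP//B3LYP-D3(BJ)/def2-SVP in the gas phase.

Now a new functional and a new basis set come in at once, and the questions stay the same. This change brings a barrier in electronic energy above the separated molecules at M06-2X/def2-TZVP//B3LYP-D3(BJ)/def2-SVP in the gas phase that comes to 59.5 kcal/mol, and with it an 11.7 kcal/mol reaction energy in electronic energy between the separate, relaxed molecules of the two sides at M06-2X/def2-TZVP//B3LYP-D3(BJ)/def2-SVP in the gas phase. In electronic energy in the gas phase, the change from B3LYP-D3(BJ)/def2-SVP to M06-2X/def2-TZVP//B3LYP-D3(BJ)/def2-SVP raises the barrier, counted from the separated molecules, by 11.5 kcal/mol.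

The last level keeps that basis set and takes another functional. The step then has a barrier in electronic energy above the separated molecules at ωB97M-V/def2-TZVP//B3LYP-D3(BJ)/def2-SVP in the gas phase that comes to 60.4 kcal/mol, and beside it a 12.6 kcal/mol reaction energy in electronic energy between the separate, relaxed molecules of the two sides at ωB97M-V/def2-TZVP//B3LYP-D3(BJ)/def2-SVP in the gas phase. In electronic energy in the gas phase, the change from B3LYP-D3(BJ)/def2-SVP to ωB97M-V/def2-TZVP//B3LYP-D3(BJ)/def2-SVP raises the barrier, counted from the separated molecules, by 12.5 kcal/mol.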